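The step as drawn is `c1(nccc(N2Cc3c(scc3)CC2)n1)Nc1c(cc(c([c:2]1)N(C(C=C)=O)C[CH:6]=[CH2:8])N(C)C)OC>>c1(nccc(N2CCc3c(ccs3)C2)n1)Nc1[c:2]2[CH2:8][CH:6]CN(C(=O)C=C)c2c(cc1OC)N(C)C`. On the left, C2 is the radical carbon of the benzene ring. One ring neighbour of C2 carries the amide nitrogen, and the other carries the nitrogen that links to the pyrimidine. The amide nitrogen holds an acryloyl group and an allyl group, and the allyl group has its double bond between C6 and C8, with C8 as the terminal methylene. A dimethylamino group sits on the ring carbon beyond the amide nitrogen, and a methoxy group on the ring carbon beyond the pyrimidine link. As drawn, the step is an attack of an aryl radical on an allyl group that closes a six-membered ring.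

One new bond is drawn: C8-C2 forms. C8-C6 falls to a single bond, and on the right the unpaired electron is drawn on C6. How close do C8 and C2 come at the saddle point? And how does C8-C6 there compare with the double bond on the left? The transition state shows C8-C2 at 2.40 Å at the saddle point, with a C8-C6 separation of 1.34 Å in the transition state. The drawn double bond appears as C8-C6 measuring 1.32 Å in the path's first minimum. In the closed ring the computation yields a C8-C2 distance of 1.51 Å at the path's end, beside C8-C6 at 1.49 Å in the path's last minimum.

How high is the climb, and where does the step finish? The energies and coordinates were computed with a neural network potential, OrbMol v2. As for the energies, counting starts at the minimum on the reactant side, with gas-phase free energy (low modes after Grimme, 1 atm and 298 K). This ring closure has a 3.6 kcal/mol barrier. It comes with a -39.0 kcal/mol reaction energy from start to end of the path. The path started from a single starting conformer. The potential imitates ωB97M-V with def2-TZVPD.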